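`C[N:3]=[N+:2]=[N-:9].c1cc(C[C:6]#[CH:7])co1`

Student: How high is the barrier for this step, and how much does that number depend on the level of theory?

Tutor: Start with the bonds. Two have to be made, N3-C6 and N9-C7, in the step `C[N:3]=[N+:2]=[N-:9].c1cc(C[C:6]#[CH:7])co1>>C[n:3]1[n:2][n:9][cH:7][c:6]1Cc1ccoc1`. None has to break: the atoms joined at the start stay joined, and N3-N2, N2-N9 and C6-C7 all end up as ring bonds. The step drawn here, read from left to right, is a 1,3-dipolar cycloaddition of an azide to an alkyne.

Now read the partners. In `C[N:3]=[N+:2]=[N-:9]`, N3 carries the methyl group, N2 is the middle nitrogen with a formal plus charge, and N9 is the end nitrogen with a formal minus charge. In `[CH:7]#[C:6]Cc1ccoc1`, C6 and C7 share the triple bond. C7 carries a hydrogen, and C6 carries the methylene group that leads to the oxygen-containing ring. The product `C[n:3]1[n:2][n:9][cH:7][c:6]1Cc1ccoc1` has a new five-membered ring of N3, N2, N9, C7 and C6.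

At the saddle point the reacting atoms N3, N2, N9, C7 and C6 form a ring. That saddle point and the minima on both sides were optimised at B3LYP-D3(BJ)/def2-SVP. Two questions are open. How high does the saddle point stand at that level? And what does each other level give, as a single point on those same geometries?

Take the geometry's own level for the answer to the first. Here what follows is electronic energy at B3LYP-D3(BJ)/def2-SVP in the gas phase, with each barrier counted from the separated molecules, wherever nothing else is named. The calculation gives a barrier that comes to 12.6 kcal/mol in electronic energy above the separated molecules at B3LYP-D3(BJ)/def2-SVP in the gas phase. For the whole step it gives a reaction energy that comes to -76.7 kcal/mol in electronic energy between the separate, relaxed molecules of the two sides at B3LYP-D3(BJ)/def2-SVP in the gas phase.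

Now the single points, one at a time. The first of them yields a barrier that comes to 18.5 kcal/mol in electronic energy above the separated molecules at B3LYP/6-31G(d)//B3LYP-D3(BJ)/def2-SVP in the gas phase. For the whole step it yields a reaction energy that comes to -71.4 kcal/mol in electronic energy between the separate, relaxed molecules of the two sides at B3LYP/6-31G(d)//B3LYP-D3(BJ)/def2-SVP in the gas phase. Going from B3LYP-D3(BJ)/def2-SVP to B3LYP/6-31G(d)//B3LYP-D3(BJ)/def2-SVP, in electronic energy in the gas phase, raises the barrier, counted from the separated molecules, by 5.9 kcal/mol.

The next single point keeps that basis set and changes the functional. Its result is a barrier that comes to 16.3 kcal/mol in electronic energy above the separated molecules at M06-2X/6-31G(d)//B3LYP-D3(BJ)/def2-SVP in the gas phase. The step as a whole comes out as a reaction energy that comes to -82.0 kcal/mol in electronic energy between the separate, relaxed molecules of the two sides at M06-2X/6-31G(d)//B3LYP-D3(BJ)/def2-SVP in the gas phase. Going from B3LYP-D3(BJ)/def2-SVP to M06-2X/6-31G(d)//B3LYP-D3(BJ)/def2-SVP, in electronic energy in the gas phase, raises the barrier, counted from the separated molecules, by 3.7 kcal/mol.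

Then keep that functional and change the basis set. This gives a barrier that comes to 21.2 kcal/mol in electronic energy above the separated molecules at M06-2X/def2-TZVP//B3LYP-D3(BJ)/def2-SVP in the gas phase. The whole step stands at a reaction energy that comes to -73.2 kcal/mol in electronic energy between the separate, relaxed molecules of the two sides at M06-2X/def2-TZVP//B3LYP-D3(BJ)/def2-SVP in the gas phase. Going from B3LYP-D3(BJ)/def2-SVP to M06-2X/def2-TZVP//B3LYP-D3(BJ)/def2-SVP, in electronic energy in the gas phase, raises the barrier, counted from the separated molecules, by 8.6 kcal/mol.

The last single point uses another functional with the basis set of the geometry's own level. It gives a barrier that comes to 16.4 kcal/mol in electronic energy above the separated molecules at ωB97X-D/def2-SVP//B3LYP-D3(BJ)/def2-SVP in the gas phase. For the whole step we have a reaction energy that comes to -83.8 kcal/mol in electronic energy between the separate, relaxed molecules of the two sides at ωB97X-D/def2-SVP//B3LYP-D3(BJ)/def2-SVP in the gas phase. Going from B3LYP-D3(BJ)/def2-SVP to ωB97X-D/def2-SVP//B3LYP-D3(BJ)/def2-SVP, in electronic energy in the gas phase, raises the barrier, counted from the separated molecules, by 3.8 kcal/mol.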